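Question: for the step `COC(=O)[C@@:6]12[C@](C)(OC)C[C@@H:3]([CH:1]=[CH:8]1)[O:7][C:5]2=O>>COC(=O)[C:6]1=[CH:8][CH:1]=[CH:3]C[C@@]1(C)OC.O=[C:5]=[O:7]`, how high is the barrier and what does the transition state look like?

The forecaster could see the structures, the bonds that change, the level, the medium and what was asked; it could see no number of the calculation. As drawn, from left to right, this step is a retro-Diels-Alder loss of carbon dioxide from the bicyclic adduct of a 2-pyrone and an alkene.

The reactant is a bicyclic lactone with two bridgeheads, C3 and C6. C6 carries the methyl ester group and is bonded to C5, to C8 and to the quaternary carbon that bears a methyl and a methoxy group. C3 carries one hydrogen and is bonded to O7, to C1 and to a methylene carbon. Three two-atom bridges span C3 and C6: the alkene C8-C1, the lactone unit O7-C5, and the saturated bridge made of the methylene and the quaternary carbon. Two bonds break as drawn, C6-C5 and C3-O7. The lactone unit leaves as carbon dioxide, in which O7-C5 rises to a double bond. In the ring, C6-C8 rises to a double bond, C1-C3 rises to a double bond and C8-C1 drops to a single bond. The organic product is a six-membered carbocycle with a conjugated diene that carries the ester group.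

The forecaster reasoned that the gain of a very stable small molecule and the new conjugation of the diene with the ester group would make the step strongly exothermic. The forecaster concluded that the transition state should be central. The forecaster expected unequal stretching of the two breaking bonds. It argued that the ester group should take up the electron density developing at C6 during the stretch of C6-C5. It reasoned that the ring oxygen lone pairs and the growing carbon dioxide character would keep C3-O7 partly bound. Accordingly the forecaster expected C6-C5 to be the longer of the two at the transition state. The forecaster guessed a length for each bond. The forecaster thought that such an extrusion would need heating. The forecaster assumed that the ester at the bridgehead and the substitution next to it should lower that demand somewhat. The forecaster inferred a barrier height from these two points.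

Now the calculation, beginning with the carbon-carbon bond that breaks: the optimised path has a C6-C5 distance of 1.55 Å at the reactant end of the path and a C6-C5 distance of 1.87 Å at the transition state. The forecast of 2.20 Å for C6-C5 was 0.33 Å too long. The carbon-oxygen bond that breaks comes next, with a C3-O7 distance of 1.45 Å at the reactant end of the path and a C3-O7 distance of 2.08 Å at the transition state. The forecast of 2.02 Å for C3-O7 was 0.06 Å too short, which counts as a hit. The forecast that C6-C5 would be the longer of the two at the transition state does not hold.

How far have the bonds come at the saddle point? Here by bond order is meant the Wiberg bond order in the IAO basis, by charge the IAO charge, at B3LYP-D3(BJ)/def2-SVP. The two breaking bonds stand at C6-C5 with a bond order of 0.51 at the transition state and C3-O7 with a bond order of 0.32. In the ring, the calculation has C6-C8 with a bond order of 1.24, C1-C3 with a bond order of 1.37 and C8-C1 with a bond order of 1.50. The leaving unit has O7-C5 with a bond order of 1.51. As a share of the whole change, C6-C5 stands at 43% of its change in bond order, and C3-O7 stands at 65% of its change in bond order. On average the two breaking bonds stand at 54% of their change in bond order. At the transition state, C6-C5 is less advanced than C3-O7. The blind forecast that the transition state would be central holds: the transition state is central. The path has a single stage.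

The saddle point is s-cis: the oxygen of the non-reacting carbonyl group on C6 lies on the same side of its bond to C6 as the forming double bond C6-C8. Among the charges, the leaving unit has O7 with a charge of -0.34 e at the reactant end of the path and O7 with a charge of -0.42 e at the transition state. The bridgehead that carries the ester has C6 with a charge of -0.09 e at the reactant end of the path and C6 with a charge of -0.11 e at the transition state.

Energies come last, and what follows is electronic energy with zero-point energy at ωB97M-V/def2-TZVP on geometries from B3LYP-D3(BJ)/def2-SVP in the gas phase wherever nothing else is named, with each barrier counted from the minimum at the reactant end of the path. The step has a -13.4 kcal/mol reaction energy in electronic energy with zero-point energy between the minima at the two ends of the path at ωB97M-V/def2-TZVP//B3LYP-D3(BJ)/def2-SVP in the gas phase. Going from the gas phase to a conductor-like polarizable continuum model of acetonitrile at B3LYP-D3(BJ)/def2-SVP, in electronic energy, lowers the barrier, counted from the reactant at its lowest located minimum, by 1.4 kcal/mol. Going from the gas phase to a conductor-like polarizable continuum model of toluene at B3LYP-D3(BJ)/def2-SVP, in electronic energy, moves the barrier, counted from the reactant at its lowest located minimum, by 0.7 kcal/mol, which counts as about the same. The barrier in electronic energy with zero-point energy above the minimum at the reactant end of the path in the gas phase, always with the saddle point and the minima on both sides as optimised at B3LYP-D3(BJ)/def2-SVP, comes to 26.6 kcal/mol at B3LYP-D3(BJ)/def2-SVP, 35.1 kcal/mol at M06-2X/6-31G(d), 30.4 kcal/mol at PBE0-D3(BJ)/def2-TZVP, 33.8 kcal/mol at ωB97X-D/def2-SVP and 33.4 kcal/mol at ωB97M-V/def2-TZVP. The blind forecast of 28.0 kcal/mol for the barrier in electronic energy with zero-point energy above the minimum at the reactant end of the path at ωB97M-V/def2-TZVP//B3LYP-D3(BJ)/def2-SVP in the gas phase was 5.4 kcal/mol too low.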